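Which groups sit on or next to the reacting atoms as drawn? One molecule has a hydroxymethyl group on a brominated benzene ring, and the other has a carbonyl group between a methyl group and a trifluoromethyl group: `Brc1ccc([CH2:1][OH:5])cc1.C[C:7](C(F)(F)F)=[O:6]>>Brc1ccc([CH:1]=[O:5])cc1.C[C@@H:7](C(F)(F)F)[OH:6]`

As drawn, from left to right, this step is an uncatalysed transfer of two hydrogens from an alcohol to a carbonyl group.

What does the alcohol `[OH:5][CH2:1]c1ccc(Br)cc1` hold at its reacting atoms? C1 is a methylene carbon. It bears two hydrogens, one of them named H1, along with the hydroxyl oxygen O5 and a six-membered benzene ring. O5 carries H5. The ring bears a bromine atom para to C1.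

What does the ketone `C[C:7](=[O:6])C(F)(F)F` hold at its reacting atoms? C7 is the carbonyl carbon, double-bonded to O6 and flanked by the methyl group and the trifluoromethyl group. Three fluorine atoms sit on the carbon next to C7. Neither C7 nor O6 bears a hydrogen as drawn.

Which bonds change between the named atoms? In the alcohol, H1-C1 breaks and O5-H5 breaks. In the ketone, H1-C7 forms and H5-O6 forms. C1-O5 rises to a double bond, and C7-O6 drops to a single bond. H1 is bonded to carbon on both sides of the arrow, to C1 on the left and to C7 on the right. H5 is bonded to oxygen on both sides, to O5 on the left and to O6 on the right.

Which parts stand outside these changes? The benzene ring, the bromine atom, the methyl group, the trifluoromethyl group and the unnamed hydrogen on C1 appear in none of them.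

What is new in the products? The aldehyde `[O:5]=[CH:1]c1ccc(Br)cc1` has a carbonyl group at C1, which now bears the ring and one hydrogen. The secondary alcohol `C[C@H:7]([OH:6])C(F)(F)F` has a new stereocentre at C7, with four different groups and one configuration as drawn.

Both barriers count from the separated molecules, at B3LYP-D3(BJ)/def2-SVP, with geometries and harmonic frequencies of that level, as ideal gases at 298.15 K and 1 atm each; in this class two molecules meet at the saddle point.

From electronic to Gibbs free energy a barrier adds three changes: zero-point energy, thermal enthalpy, and entropy times minus the temperature.

In electronic energy 14.3 kcal/mol, in free energy 24.8 kcal/mol: this reaction's correction comes to +10.5 kcal/mol.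

The entropy term alone comes to +14.1 kcal/mol: at the saddle point two molecules move as one unit, and free motion has turned into vibration.

91 reactions of the class are counted: their median correction is +9.7 kcal/mol, and four of five run from +8.9 kcal/mol to +10.4 kcal/mol; here it lies over that range.

What to try on a further reaction of the class: add 9.7 kcal/mol, allow a margin of 0.8 kcal/mol; at least four cases in five stayed inside that.

Here: 14.3 kcal/mol plus 9.7 kcal/mol makes 24.0 kcal/mol, against 24.8 kcal/mol computed: 0.8 kcal/mol apart, inside the margin; the margin is the longer of that range's two sides from the median, so a reaction beyond the end nearer the median can still lie inside it.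

How often such an estimate holds was counted on some computed cases of the class; for further cases it may hold less often.

With the geometries unchanged, a better level, ωB97M-V/def2-TZVP, gives this step an electronic barrier of 24.7 kcal/mol.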